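The step `CC[C:4]#[N+:3][CH2-:2].CCC[C:9]#[N:1]>>CCC[C:9]1=[N:1][CH2:2][N:3]=[C:4]1CC` has to make two bonds, C4-C9 and C2-N1, and it breaks none. The step drawn here, read from left to right, is a 1,3-dipolar cycloaddition of a nitrile ylide to a nitrile. Partner A is `[CH2-:2][N+:3]#[C:4]CC`, which bears C2, N3 and C4, and partner B is `CCC[C:9]#[N:1]`, which bears N1 and C9. In partner A, C4 carries an ethyl group, C2 is a methylene end with a formal negative charge, and N3 bears the formal positive charge. In partner B, C9 carries a propyl group and N1 carries no substituent. The new bonds link the two ends of partner A to the two atoms of the cyano group of partner B. The product holds a five-membered ring. C9-N1 is drawn as a triple bond in partner B and as a double bond in the product, N3-C4 of partner A likewise goes from a triple to a double bond, and C2-N3 is drawn as a single bond on both sides. How long are the new bonds at the saddle point, which partner gives electrons, what does it cost to bend each partner into shape, and how high is the barrier?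

The optimised saddle point, which has a single imaginary frequency of 293i cm-1, shows C4-C9 at 2.23 Å and C2-N1 at 2.43 Å at the transition state. In the finished ring the same atoms are joined with C4-C9 measuring 1.50 Å at the product end of the path and C2-N1 measuring 1.45 Å. The bond orders are of Wiberg's kind, in the IAO basis and the charges are IAO charges, at B3LYP-D3(BJ)/def2-SVP. How far has each new bond come? The bond order of C4-C9 at the transition state, 0.29, is larger than that of C2-N1, 0.21. C4-C9 stands at 27% of its change in bond order at the transition state, and C2-N1 stands at 20% of its change in bond order. On average the two forming bonds stand at 24% of their change in bond order, with a synchronicity of 0.85 at the transition state. What of the two bonds beside them? The saddle point has a bond order of 2.60 for C9-N1 at the transition state and a bond order of 1.53 for C2-N3. This is an early transition state, and the path has a single stage.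

Which partner gives electrons? Partner A has given up 0.18 e of charge at the transition state, and partner B has taken up 0.18 e of charge at the transition state. The methylene end of partner A shows C2 with a charge of -0.30 e at the reactant end of the path and C2 with a charge of -0.16 e at the transition state.

The energy questions remain. Barriers are counted from the separated molecules; unless something else is named they are given in free energy (harmonic, 1 atm), in the gas phase, at ωB97M-V/def2-TZVP//B3LYP-D3(BJ)/def2-SVP. Turning to the cost of bending the partners into shape, the electronic distortion energy of partner B at B3LYP-D3(BJ)/def2-SVP in the gas phase, 7.9 kcal/mol, is smaller than that of partner A, 11.9 kcal/mol. Against this cost stands an electronic interaction energy of -14.2 kcal/mol between the two distorted partners at the transition state at B3LYP-D3(BJ)/def2-SVP in the gas phase. What height does the path reach? The calculation gives a 21.4 kcal/mol barrier in free energy (harmonic, 1 atm) above the separated molecules at ωB97M-V/def2-TZVP//B3LYP-D3(BJ)/def2-SVP in the gas phase. Where does the step end? It ends with a -45.8 kcal/mol reaction energy in free energy (harmonic, 1 atm) between the separate, relaxed molecules of the two sides at ωB97M-V/def2-TZVP//B3LYP-D3(BJ)/def2-SVP in the gas phase.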